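The drawn reaction, `Clc1ccc(/[CH:8]=[S+:9]/[O-:7])cc1.Br[C:3]#[CH:1]>>Clc1ccc([C@H:8]2[S:9][O:7][C:3](Br)=[CH:1]2)cc1`, shows the groups at the reacting atoms: C8 carries a hydrogen and a para-chlorophenyl ring, S9 stands between C8 and O7, C3 of the alkyne bears the bromine, and C1 bears a hydrogen. As drawn, from left to right, this step is a 1,3-dipolar cycloaddition of a sulfine (a thiocarbonyl oxide) to an alkyne. Two bonds form, C8-C1 and O7-C3. C8-S9 drops to a single bond and C1-C3 drops to a double bond. The product holds a ring of five atoms, with the bromine on its double bond.

The forecaster reasoned that conjugation of the aryl ring with the sulfine would stabilise the reactant and add a little to the barrier. The forecaster expected the alkyne to be a weaker partner than an alkene because its remaining pi bond would have to bend. For the overall change, the forecaster reasoned that trading the carbon-sulfur pi bond and one alkyne pi bond for two new sigma bonds should be strongly downhill. It expected the product's sulfur-oxygen single bond to be weak and the dipole to give up its internal stabilisation, and it thought that these two costs would temper the gain.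

How high, then, is the climb? Energies are given in electronic energy at ωB97M-V/def2-TZVP//B3LYP-D3(BJ)/def2-SVP in the gas phase, unless something else is named, and a barrier is counted from the separated molecules. The calculation assigns the step a barrier of 19.3 kcal/mol in electronic energy above the separated molecules at ωB97M-V/def2-TZVP//B3LYP-D3(BJ)/def2-SVP in the gas phase. As for this first number, the blind forecast of 21.0 kcal/mol for the barrier in electronic energy above the separated molecules at ωB97M-V/def2-TZVP//B3LYP-D3(BJ)/def2-SVP in the gas phase was 1.7 kcal/mol too high, which counts as a hit.

The first correction brings a barrier of 20.1 kcal/mol in electronic energy with zero-point energy above the separated molecules at ωB97M-V/def2-TZVP//B3LYP-D3(BJ)/def2-SVP in the gas phase. The enthalpy of activation is the heat content of the saddle point minus that of the separated molecules, each counted with its zero-point and thermal energy. The next entry is a barrier of 19.5 kcal/mol in enthalpy above the separated molecules at ωB97M-V/def2-TZVP//B3LYP-D3(BJ)/def2-SVP in the gas phase. The saddle point then stands at a barrier of 31.5 kcal/mol in free energy (harmonic, 1 atm) above the separated molecules at ωB97M-V/def2-TZVP//B3LYP-D3(BJ)/def2-SVP in the gas phase. Going from electronic energy to free energy (harmonic, 1 atm) at B3LYP-D3(BJ)/def2-SVP in the gas phase raises the barrier, counted from the separated molecules, by 12.2 kcal/mol. The treatment of the low modes yields a barrier of 32.1 kcal/mol in free energy (low modes after Grimme, 1 atm) above the separated molecules at ωB97M-V/def2-TZVP//B3LYP-D3(BJ)/def2-SVP in the gas phase. A change of standard state yields a barrier of 29.6 kcal/mol in free energy (harmonic, 1 M) above the separated molecules at ωB97M-V/def2-TZVP//B3LYP-D3(BJ)/def2-SVP in the gas phase. Both changes applied at once lead to a barrier of 30.2 kcal/mol in free energy (low modes after Grimme, 1 M) above the separated molecules at ωB97M-V/def2-TZVP//B3LYP-D3(BJ)/def2-SVP in the gas phase.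

The step ends with a reaction energy in electronic energy between the minima at the two ends of the path at ωB97M-V/def2-TZVP//B3LYP-D3(BJ)/def2-SVP in the gas phase that comes to -53.9 kcal/mol. The geometry level has a reaction energy in electronic energy between the minima at the two ends of the path at B3LYP-D3(BJ)/def2-SVP in the gas phase that comes to -61.5 kcal/mol. The two sides also show a reaction energy in electronic energy between the separate, relaxed molecules of the two sides at ωB97M-V/def2-TZVP//B3LYP-D3(BJ)/def2-SVP in the gas phase that comes to -56.7 kcal/mol. The blind forecast of -38.0 kcal/mol for the reaction energy in electronic energy between the separate, relaxed molecules of the two sides at ωB97M-V/def2-TZVP//B3LYP-D3(BJ)/def2-SVP in the gas phase was 18.7 kcal/mol too high.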